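Start at the reactant end, with every bond still as drawn. One partner is the allyl boronate `CO[B:5](OC)[CH2:6][CH:9]=[CH2:4]`: boron B5 carries two methoxy groups and the methylene carbon C6, C6 is joined to C9, and C9 has a double bond to the terminal carbon C4. The other partner is acetaldehyde, `C[CH:7]=[O:3]`, with the carbonyl carbon C7 and its oxygen O3. The product is `CO[B:5](OC)[O:3][C@H:7](C)[CH2:4][CH:9]=[CH2:6]`, in which the oxygen is tied to boron and the allyl chain is attached through its other end.

Reading the two sides against each other gives the list of changes. C4-C7 forms, and this is the new carbon-carbon link. B5-O3 forms as well. C6-B5 breaks. Within the allyl unit C9-C6 rises to a double bond, while C4-C9 drops to a single bond, and O3-C7 drops to a single bond too. The six reacting atoms O3, C7, C4, C9, C6 and B5 close a ring at the transition state, and the calculation finds this ring as a boat.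

Several things are open. Where on the path does the top of the hill lie? How high is it? Does the boron let go of its carbon while the new carbon-carbon link is being made, or at some other moment?

Two conventions come in at this stage. On energies, barriers are counted from the complex of the two partners; unless something else is named they are given in electronic energy, in the gas phase, at B3LYP-D3(BJ)/def2-SVP. On bonding, the charges are IAO charges and the bond orders are of Wiberg's kind, in the IAO basis.

Now walk along the path and stop at the summit, where the things to look at are the three bonds that are made or lost and how long each one is. The calculation finds that 58% into the stretch of the path in which the bonds change, the electronic energy at B3LYP-D3(BJ)/def2-SVP in the gas phase stands at 13.4 kcal/mol above the complex of the two partners; C4-C7 is 2.24 Å long (bond order 0.33), B5-O3 is 1.54 Å long (0.70), C6-B5 is 1.78 Å long (0.64). As for the location of the summit, the transition state lies at 58% of the stretch of the path in which the bonds change.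

The height of the climb comes out as a barrier of 13.4 kcal/mol in electronic energy above the complex of the two partners at B3LYP-D3(BJ)/def2-SVP in the gas phase. On the same geometries the second method gives a barrier of 16.9 kcal/mol in electronic energy above the complex of the two partners at ωB97M-V/def2-TZVP//B3LYP-D3(BJ)/def2-SVP in the gas phase.

Next, the far side of the hill. What is left of the old link between boron and the methylene carbon, and have the two new links reached their final lengths? Close to the product end the calculation shows that 99% into the stretch of the path in which the bonds change, the electronic energy at B3LYP-D3(BJ)/def2-SVP in the gas phase stands at -18.2 kcal/mol above the complex of the two partners; C4-C7 is 1.59 Å long (bond order 0.94), B5-O3 is 1.38 Å long (1.07), C6-B5 is 2.39 Å long (0.09).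

That leaves the question of timing for the carbon-carbon link and the departure of boron from carbon. Here the calculation finds that along the path C4-C7 and C6-B5 change together.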